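`Br[C:2]([CH:7]=[CH2:4])=[CH2:5].c1coc([CH:8]=[O:3])n1`

The ring of reacting atoms at the saddle point has six members, C5, C2, C7, C4, O3 and C8, and the step that builds it is drawn like this: `Br[C:2]([CH:7]=[CH2:4])=[CH2:5].c1coc([CH:8]=[O:3])n1>>Br[C:2]1=[CH:7][CH2:4][O:3][C@H:8](c2ncco2)[CH2:5]1`. As drawn, from left to right, this step is a hetero-Diels-Alder reaction of a diene with a heterodienophile. The left-hand molecule has bromine on C2 and two carbon-carbon double bonds, C5-C2 and C7-C4, linked through C2-C7. Its partner is an aldehyde: C8 carries the oxazole ring and is double-bonded to O3. Two bonds form, C5-C8 and C4-O3. C5-C2 drops to a single bond, C7-C4 drops to a single bond, and C8-O3 drops to a single bond, while C2-C7 rises to a double bond. C2 keeps its bromine, now on a ring that also holds O3.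

A synthetic chemist wants to ask three plain things of this step. How high is the barrier? How much energy comes out? And how far do those two numbers differ from one level of theory to the next?

The saddle point and the minima on both sides were optimised at B3LYP-D3(BJ)/def2-SVP; every other level here is a single point on those structures. Unless the sentence names something else, read every energy as electronic energy at B3LYP-D3(BJ)/def2-SVP in the gas phase and every barrier as measured from the separated molecules. The path computed for this step runs through the exo saddle point, though the endo one is lower in energy. The optimisation level itself arrives at an 18.1 kcal/mol barrier at B3LYP-D3(BJ)/def2-SVP in the gas phase, in electronic energy, above the separated molecules. For the whole step it has a -27.0 kcal/mol reaction energy at B3LYP-D3(BJ)/def2-SVP in the gas phase, in electronic energy, between the separate, relaxed molecules of the two sides.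

Begin by keeping the functional of the optimisation and swapping the basis set. This single point returns a 17.2 kcal/mol barrier at B3LYP-D3(BJ)/6-31G(d)//B3LYP-D3(BJ)/def2-SVP in the gas phase, in electronic energy, above the separated molecules. Its figure for the whole step is a -27.0 kcal/mol reaction energy at B3LYP-D3(BJ)/6-31G(d)//B3LYP-D3(BJ)/def2-SVP in the gas phase, in electronic energy, between the separate, relaxed molecules of the two sides. Set against B3LYP-D3(BJ)/def2-SVP, B3LYP-D3(BJ)/6-31G(d)//B3LYP-D3(BJ)/def2-SVP moves the barrier, counted from the separated molecules, by 0.9 kcal/mol: the two values count as about the same; both barriers are in electronic energy in the gas phase.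

Now take a second functional, in two basis sets, one after the other. The calculation brings a 16.3 kcal/mol barrier at PBE0-D3(BJ)/def2-SVP//B3LYP-D3(BJ)/def2-SVP in the gas phase, in electronic energy, above the separated molecules. The whole step then comes to a -36.0 kcal/mol reaction energy at PBE0-D3(BJ)/def2-SVP//B3LYP-D3(BJ)/def2-SVP in the gas phase, in electronic energy, between the separate, relaxed molecules of the two sides. Set against B3LYP-D3(BJ)/def2-SVP, PBE0-D3(BJ)/def2-SVP//B3LYP-D3(BJ)/def2-SVP lowers the barrier, counted from the separated molecules, by 1.8 kcal/mol; both barriers are in electronic energy in the gas phase. Its partner level returns an 18.7 kcal/mol barrier at PBE0-D3(BJ)/def2-TZVP//B3LYP-D3(BJ)/def2-SVP in the gas phase, in electronic energy, above the separated molecules. For the whole step it has a -31.1 kcal/mol reaction energy at PBE0-D3(BJ)/def2-TZVP//B3LYP-D3(BJ)/def2-SVP in the gas phase, in electronic energy, between the separate, relaxed molecules of the two sides. Set against B3LYP-D3(BJ)/def2-SVP, PBE0-D3(BJ)/def2-TZVP//B3LYP-D3(BJ)/def2-SVP moves the barrier, counted from the separated molecules, by 0.6 kcal/mol: the two values count as about the same; both barriers are in electronic energy in the gas phase.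

Two levels remain, each with a functional of its own. The first of them yields a 21.9 kcal/mol barrier at ωB97X-D/def2-SVP//B3LYP-D3(BJ)/def2-SVP in the gas phase, in electronic energy, above the separated molecules. Across the whole step it has a -33.7 kcal/mol reaction energy at ωB97X-D/def2-SVP//B3LYP-D3(BJ)/def2-SVP in the gas phase, in electronic energy, between the separate, relaxed molecules of the two sides. Set against B3LYP-D3(BJ)/def2-SVP, ωB97X-D/def2-SVP//B3LYP-D3(BJ)/def2-SVP raises the barrier, counted from the separated molecules, by 3.8 kcal/mol; both barriers are in electronic energy in the gas phase. The remaining single point arrives at a 23.4 kcal/mol barrier at M06-2X/def2-TZVP//B3LYP-D3(BJ)/def2-SVP in the gas phase, in electronic energy, above the separated molecules. Its figure for the whole step is a -29.3 kcal/mol reaction energy at M06-2X/def2-TZVP//B3LYP-D3(BJ)/def2-SVP in the gas phase, in electronic energy, between the separate, relaxed molecules of the two sides. Set against B3LYP-D3(BJ)/def2-SVP, M06-2X/def2-TZVP//B3LYP-D3(BJ)/def2-SVP raises the barrier, counted from the separated molecules, by 5.3 kcal/mol; both barriers are in electronic energy in the gas phase.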